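The reacting atoms and what hangs on them, in `C/[N:1]=[N+:3](\C)[N-:7]C(=O)C(F)(F)F.C1CC1[CH:8]=[CH2:9]>>C[N:1]1[N:3](C)[N:7](C(=O)C(F)(F)F)[C@H:8](C2CC2)[CH2:9]1`: methyl groups on N1 and N3, a trifluoroacetyl group on N7, a cyclopropyl group on C8, and two hydrogens on C9. The step drawn here, read from left to right, is a 1,3-dipolar cycloaddition of an azimine to an alkene. The left-hand molecule is the azimine, an open chain of three nitrogens, N1, N3 and N7. N1 is doubly bonded to N3 and N3 is singly bonded to N7, with the formal plus charge on N3 and the formal minus charge on N7. The carbonyl carbon attached to N7 carries the trifluoromethyl group. Its partner is the alkene, C8 doubly bonded to C9, with one hydrogen on C8 beside the cyclopropyl group. The right-hand side is a single molecule built on a saturated ring of five atoms, three nitrogens and two carbons, and it carries no formal charge. Its ring runs N1, N3, N7, C8, C9 and closes back on N1. Two bonds are new on this side: N1-C9 forms at the methylene end of the alkene, and N7-C8 forms at the end bearing the cyclopropyl group. No link between two atoms is gone outright. N1-N3 drops to a single bond. C9-C8 drops to a single bond. Each ring nitrogen now has three single bonds. C8 is a stereocentre, drawn with one defined configuration, and its four neighbours are N7, C9, a cyclopropyl carbon and hydrogen. The comparison is of electronic energies in the gas phase; the geometries come from B3LYP-D3(BJ)/def2-SVP and stay the same at both levels; each reaction energy is taken between the separate, relaxed molecules of the two sides. This step's reaction energy reads -45.8 kcal/mol at B3LYP-D3(BJ)/def2-SVP and -34.4 kcal/mol at B3LYP-D3(BJ)/def2-TZVP, a shift of +11.4 kcal/mol. For this class (232 counted steps), shifts run from +8.5 kcal/mol to +11.5 kcal/mol in eight cases of ten, with a median of +10.0 kcal/mol; among those counted, this step lies inside that span. With a further step of this class in hand, its reaction energy at B3LYP-D3(BJ)/def2-SVP plus 10.0 kcal/mol stands for the one at B3LYP-D3(BJ)/def2-TZVP; 1.5 kcal/mol is the margin, as far as that span reaches from the median; it is the shift's spread that the margin measures: how near either level comes to the true value is another matter. Worked on this step, -45.8 kcal/mol plus 10.0 kcal/mol makes -35.8 kcal/mol; the value computed at B3LYP-D3(BJ)/def2-TZVP is -34.4 kcal/mol; the difference, 1.4 kcal/mol, is inside the margin. On the same geometries the more reliable ωB97M-V/def2-TZVP gives this step a reaction energy of -46.4 kcal/mol.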